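Start with the drawing. The diene `F[C:3]([CH:8]=[CH2:1])=[CH2:7]` carries a fluorine on C3, an inner carbon. C3 is bonded to the end carbon C7 and to C8, and C8 is bonded to the other end carbon, C1. The dienophile `O=C/[CH:2]=[CH:4]/Cl` has an aldehyde group on C2 and a chlorine on C4, drawn trans across the C2-C4 double bond.

Two ends of the diene have to meet two ends of the dienophile, and there are two ways to pair them. In the para paths C1-C2 and C7-C4 form and the product is `O=C[C@@H:2]1[CH2:1][CH:8]=[C:3](F)[CH2:7][C@H:4]1Cl`. In the meta paths C1-C4 and C7-C2 form and the product is `O=C[C@@H:2]1[CH2:7][C:3](F)=[CH:8][CH2:1][C@H:4]1Cl`. Each product has a six-membered ring. On every path C8-C3 rises to a double bond, while C1-C8, C3-C7 and C2-C4 each drop to a single bond. Each product can be reached by an exo and by an endo path with the same two new bonds, and the reacting atoms form a ring of six atoms at each transition state.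

The forecaster reasoned that the aldehyde group would make the dienophile electron-poor and that the diene would supply the electrons. It judged that C4 would be the most electron-poor end of the dienophile. The forecaster reasoned that the fluorine on C3 would push density toward C7 and make it the richest end of the diene. Pairing C7 with C4 and C1 with C2 should give the better polarity match, so the para paths should have the lower barriers. The forecaster thought that fluorine would be a weak donor and that this preference would be real but small. The forecaster reasoned that the endo arrangement would place the carbonyl over the developing diene system and keep the chlorine away from the diene. It expected this endo preference to be smaller than the regiochemical one. The forecaster expected that the barriers would rise from the endo para path through the exo para path and the endo meta path to the exo meta path.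

What follows is electronic energy at ωB97M-V/def2-TZVP on geometries from B3LYP-D3(BJ)/def2-SVP in the gas phase wherever nothing else is named, with each barrier counted from the separated molecules. On the row of barriers: the blind forecast that the barriers would rise in the order the endo para path, the exo para path, the endo meta path and the exo meta path holds as far as the calculation tells them apart: in rising order of the barrier in electronic energy above the separated molecules at ωB97M-V/def2-TZVP//B3LYP-D3(BJ)/def2-SVP in the gas phase: the exo para path, 18.9 kcal/mol, and the endo meta path, 19.0 kcal/mol, and the endo para path, 19.1 kcal/mol, about the same; the exo meta path, 20.4 kcal/mol.

By bond order is meant the Wiberg bond order in the IAO basis, at B3LYP-D3(BJ)/def2-SVP. Now the saddle points one at a time, keeping in mind that C4 carries the chlorine and C2 the aldehyde group. C7-C4 at the transition state of the exo para path, 2.05 Å, is shorter than C1-C2, 2.55 Å. By bond order, at the transition state of the exo para path, C7-C4 is further along than C1-C2, and on average the two forming bonds stand at 35% of their change in bond order at the transition state of the exo para path.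

The other pairing brings in C1-C4 and C7-C2. C1-C4 at the transition state of the endo meta path, 2.08 Å, is shorter than C7-C2, 2.45 Å. By bond order, C1-C4 is further along than C7-C2 at the transition state of the endo meta path, and on average the two forming bonds stand at 35% of their change in bond order at the transition state of the endo meta path. The same two bonds appear in the next structure: C1-C4 at the transition state of the exo meta path, 2.07 Å, is shorter than C7-C2, 2.48 Å. Again by bond order, C1-C4 is further along than C7-C2 at the transition state of the exo meta path, and on average the two forming bonds stand at 36% of their change in bond order at the transition state of the exo meta path. The remaining structure returns to C1-C2 and C7-C4: C1-C2 at the transition state of the endo para path, 2.52 Å, is longer than C7-C4, 2.08 Å. Here at the transition state of the endo para path, C1-C2 is less advanced than C7-C4, and on average the two forming bonds stand at 34% of their change in bond order at the transition state of the endo para path.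

Set the exo para path beside the endo meta path, two routes that make different bonds. The barrier in electronic energy above the separated molecules at ωB97M-V/def2-TZVP//B3LYP-D3(BJ)/def2-SVP in the gas phase of the endo meta path and that of the exo para path lie 0.1 kcal/mol apart, which counts as about the same. The exo para path and the endo meta path lie too close to name a winner. The two para paths differ in exo and endo alone: the barrier in electronic energy above the separated molecules at ωB97M-V/def2-TZVP//B3LYP-D3(BJ)/def2-SVP in the gas phase of the endo para path and that of the exo para path lie 0.2 kcal/mol apart, which counts as about the same. The two exo paths differ in the pairing of the ends: the barrier in electronic energy above the separated molecules at ωB97M-V/def2-TZVP//B3LYP-D3(BJ)/def2-SVP in the gas phase of the exo meta path lies 1.5 kcal/mol above that of the exo para path. Across all four paths the calculation has a range of 1.5 kcal/mol between the lowest and the highest value of the barrier in electronic energy above the separated molecules at ωB97M-V/def2-TZVP//B3LYP-D3(BJ)/def2-SVP in the gas phase in the series.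

What of the saddle points as a group? The transition state is early in all four paths. Turning to how evenly the two new bonds form, in rising order of the synchronicity at the transition state: the endo para path, 0.67, and the exo para path, 0.68, about the same; the endo meta path, 0.74, and the exo meta path, 0.76, about the same. For the products on each path, in rising order of the reaction energy in electronic energy between the separate, relaxed molecules of the two sides at ωB97M-V/def2-TZVP//B3LYP-D3(BJ)/def2-SVP in the gas phase: the endo para path, -47.4 kcal/mol, and the exo para path, -47.4 kcal/mol, and the endo meta path, -47.1 kcal/mol, and the exo meta path, -47.1 kcal/mol, about the same.

A second set of barriers comes from the method behind the geometries: an 11.8 kcal/mol barrier in electronic energy above the separated molecules at B3LYP-D3(BJ)/def2-SVP in the gas phase on the exo para path. Alongside it stands a 12.1 kcal/mol barrier in electronic energy above the separated molecules at B3LYP-D3(BJ)/def2-SVP in the gas phase on the endo meta path. Next comes a 13.5 kcal/mol barrier in electronic energy above the separated molecules at B3LYP-D3(BJ)/def2-SVP in the gas phase on the exo meta path. The remaining one is an 11.9 kcal/mol barrier in electronic energy above the separated molecules at B3LYP-D3(BJ)/def2-SVP in the gas phase on the endo para path.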